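Here is today's case, straight from the drawing: `O=[C:3]1[CH:6]=[C:7](C(F)(F)F)[C@@H:1]1C1CC1>>O=[C:3]=[CH:6]/[C:7](C(F)(F)F)=[CH:1]\C1CC1`. Start on the left and go round the ring, atom by atom. C1 carries a cyclopropyl group and one hydrogen, and it is a stereocentre. Its neighbour C7 carries the trifluoromethyl group. C6 carries one hydrogen and is joined to C7 by the ring double bond. C3 is the carbonyl carbon, bonded to C6 and to C1, and its oxygen stands outside the ring. So what do you have? A ring of four carbon atoms, holding one ketone and one double bond, with the two substituents on neighbouring carbons.

Now look at the right-hand side. What has become of the ring? It is gone, and you have an open chain. Which bond has to go for that? C3-C1 breaks, the bond between the carbonyl carbon and the carbon with the cyclopropyl group. Nothing forms in exchange, and no other bond breaks. Now count the double bonds along the chain. C3-C6 rises to a double bond, so C3 has two double bonds, one to oxygen and one to C6, and the chain ends in a ketene. C6-C7 drops to a single bond. C7-C1 rises to a double bond, so C1 is a stereocentre no longer, and the trifluoromethyl group and the cyclopropyl group stand at the two ends of that double bond. The cyclopropyl ring itself stays as drawn on both sides, and so does the trifluoromethyl group. How high is the pass between these two structures?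

Energies are electronic, at B3LYP-D3(BJ)/def2-SVP; the barrier is counted from the minimum at the reactant end of the path; each number in a solvent rests on single points at the gas-phase geometries and is set against the gas phase; 0.5 kcal/mol or less counts as about the same. For this ring opening the calculation finds a barrier of 28.7 kcal/mol in the gas phase. In acetonitrile the conductor-like model raises the barrier by 1.3 kcal/mol and SMD raises it by 1.7 kcal/mol. In toluene the conductor-like model raises the barrier by 0.7 kcal/mol and SMD raises it by 1.1 kcal/mol. In the conductor-like model the barrier comes out 0.6 kcal/mol higher in acetonitrile than in toluene. By charge is meant the IAO charge. The labelled atoms are C1, C3, C6 and C7, the carbons of the ring as drawn: C3-C1 breaks, C3-C6 and C7-C1 rise to double bonds, and C6-C7 drops to a single bond. Signs aside, the labelled atoms bear 0.15 e more charge at the transition state than at the reactant end of the path. Of every 100 steps computed alike whose labelled atoms bear over 0.10 e more charge, signs aside, at the transition state, acetonitrile in the conductor-like model lowers the barrier in 64, leaves it about the same in 21 and raises it in 15: this step is one of the 15 with the higher barrier; in SMD acetonitrile raises this step's barrier.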